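The question asks, for the step `C=C[N:5]=[N+:1]=[N-:9].C[C:2](C1CCC1)=[CH2:8]>>C=C[N:5]1[N:1]=[N:9][CH2:8][C@@:2]1(C)C1CCC1`, how high the barrier is, how long the two forming bonds are at the transition state, and what kind of transition state it is.

The forecaster could see the structures, the bonds that change, the level of theory, the medium and what was asked, and it could see no number of the calculation. As drawn, from left to right, this step is a 1,3-dipolar cycloaddition of an azide to an alkene. Partner A is `C=C[N:5]=[N+:1]=[N-:9]`, which bears N1, N5 and N9, and partner B is `[CH2:8]=[C:2](C)C1CCC1`, which bears C2 and C8.

In partner A three nitrogens form a chain, with a vinyl group on N5, a formal positive charge on N1 and a formal negative charge on N9. In partner B, C2 carries a methyl group and a cyclobutyl group, and C8 is a bare methylene end joined to C2 by the double bond. Two bonds form, N5-C2 and N9-C8, and they close a five-membered ring of N5, N1, N9, C8 and C2. In the drawn product N5-N1 drops to a single bond, and C2-C8 drops to a single bond, while the vinyl group stays on N5. C2 ends up with four neighbours other than hydrogen, namely N5, C8, the methyl carbon and the cyclobutyl ring, so it is a quaternary centre.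

The forecaster reasoned that the two new bonds would differ at the saddle point. It reasoned that C2 would be hard to reach because it would become a quaternary centre. It reasoned that N5 would be the awkward end of the chain because of its vinyl group. The forecaster expected less trouble between the unsubstituted nitrogen N9 and the bare methylene C8. It expected N9-C8 to be the shorter forming bond at the saddle point, and it expected N5-C2 to be the longer one. The forecaster reasoned that building a quaternary carbon would push the barrier upward. The forecaster concluded that the ring would be only partly formed at the saddle point, and that the transition state would be central.

The calculation now takes these questions in turn. What follows is electronic energy at B3LYP-D3(BJ)/def2-TZVP on geometries from B3LYP-D3(BJ)/def2-SVP in the gas phase, with each barrier counted from the complex of the two partners, wherever nothing else is named. By bond order is meant the Wiberg bond order in the IAO basis, by charge the IAO charge, at B3LYP-D3(BJ)/def2-SVP. The path runs in one stage, and its saddle point carries a single imaginary frequency of 341i cm-1.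

The bond to the quaternary centre comes up now. The optimised structure has an N5-C2 distance of 2.24 Å at the transition state. The forecast of 2.45 Å for N5-C2 came out 0.21 Å too long. The bond to the methylene end comes in with an N9-C8 distance of 2.11 Å. The forecast of 2.05 Å for N9-C8 came out 0.06 Å too short, which counts as a hit. For scale, the calculation has an N5-C2 distance of 1.48 Å at the product end of the path and an N9-C8 distance of 1.48 Å.

Next comes the price of reaching this geometry. The electronic distortion energy of partner B at B3LYP-D3(BJ)/def2-SVP in the gas phase, 8.3 kcal/mol, is smaller than that of partner A, 21.8 kcal/mol. The 21.8 kcal/mol of electronic energy to distort partner A, the 8.3 kcal/mol of electronic energy to distort partner B and the electronic interaction energy of -17.5 kcal/mol between them add up to the barrier of 12.6 kcal/mol in electronic energy above the separated molecules at B3LYP-D3(BJ)/def2-SVP in the gas phase. Between the frontier orbitals of the two partners, the gap from the HOMO of partner B to the LUMO of partner A at B3LYP-D3(BJ)/def2-SVP, 5.5 eV, is smaller than the gap from the HOMO of partner A to the LUMO of partner B at B3LYP-D3(BJ)/def2-SVP, 7.1 eV. The barrier named in the question comes out as a 21.2 kcal/mol barrier in electronic energy above the complex of the two partners at B3LYP-D3(BJ)/def2-TZVP//B3LYP-D3(BJ)/def2-SVP in the gas phase. The blind forecast of 21.0 kcal/mol for the barrier in electronic energy above the complex of the two partners at B3LYP-D3(BJ)/def2-TZVP//B3LYP-D3(BJ)/def2-SVP in the gas phase came out 0.2 kcal/mol too low, which counts as a hit. For the step as a whole, the calculation has a -17.1 kcal/mol reaction energy in electronic energy between the minima at the two ends of the path at B3LYP-D3(BJ)/def2-TZVP//B3LYP-D3(BJ)/def2-SVP in the gas phase.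

What remains is the look of the transition state, and how far the bonds have come. The forming bonds stand at an N5-C2 bond order of 0.26 at the transition state and an N9-C8 bond order of 0.38. Inside partner A the same point shows an N5-N1 bond order of 1.38 and an N1-N9 bond order of 2.09. The alkene bond of partner B stands at a C2-C8 bond order of 1.52. N5-C2 has made 28% of its change in bond order, and N9-C8 has made 38% of its change in bond order. The two forming bonds have made 33% of their change in bond order on average, with a synchronicity of 0.85 at the transition state. The blind forecast that the transition state would be central does not hold: the saddle point is early. On the same geometries the more reliable ωB97M-V/def2-TZVP gives this step a barrier of 24.4 kcal/mol above the complex of the two partners and a reaction energy of -26.4 kcal/mol.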